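The bonds to be made and broken carry labels on their heavy atoms in the reaction `CC[C:8](CC(=O)C(F)(F)F)([CH2:9]C)[S@:4](C)=[O:1]>>CC/[C:8](CC(=O)C(F)(F)F)=[CH:9]\C.C[S:4][OH:1]`: H9-O1 forms, while H9-C9 and C8-S4 break. As drawn, from left to right, this step is a sulfoxide syn elimination. The one reactant, `CC[C:8]([CH2:9]C)(CC(=O)C(F)(F)F)[S@:4](C)=[O:1]`, is a sulfoxide with a stereocentre at sulfur: S4 bears a methyl group, the oxygen O1 and the carbon C8. C8 bears no hydrogen. Beyond S4, its substituents are two ethyl groups and a methylene group joined to a ketone carbonyl, whose carbon carries a trifluoromethyl group. C9 is the methylene carbon of one of these ethyl groups and bears a methyl group and two hydrogens, one of them H9. The reacting atoms lie in an open chain, with O1 on S4, S4 on C8, C8 on C9 and C9 on H9; O1 and H9 share no bond in the reactant. One bond forms and two break, and the step gives two molecules. In the alkene `C/[CH:9]=[C:8](\CC)CC(=O)C(F)(F)F`, C9-C8 rises to a double bond; C9 now bears one hydrogen and a methyl group, and C8 bears an ethyl group and the methylene group of the ketone side chain. In the second product, `C[S:4][OH:1]`, S4-O1 drops to a single bond; S4 bears a methyl group and O1, and O1 bears the former H9. The two barriers are taken from the reactant at its lowest located minimum; one level serves throughout, B3LYP-D3(BJ)/def2-SVP in the gas phase, for geometries and harmonic frequencies too; in this class one molecule passes through the saddle point. No vibration is ever at rest; what all of them keep at absolute zero is the zero-point energy, and its change enters the barrier. -3.9 kcal/mol: that is the correction of this step, whose barrier is 23.3 kcal/mol in electronic energy and 19.4 kcal/mol with zero-point energy. Among 127 steps of this class the correction runs from -4.3 kcal/mol to -3.6 kcal/mol in four cases of five, with -3.9 kcal/mol as its median; the step told here lies inside that range. With 3.9 kcal/mol taken off, the electronic barrier met the barrier with zero-point energy within 0.4 kcal/mol in at least four of five counted steps; the same serves for a further step of the class. Applied here the rule yields 19.4 kcal/mol, the calculation 19.4 kcal/mol; that leaves 0.0 kcal/mol, which is inside the margin.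

How often such an estimate holds was counted on some computed cases of the class; for further cases it may hold less often.

On the same geometries the more reliable ωB97M-V/def2-TZVP gives this step an electronic barrier of 35.8 kcal/mol.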